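Straight off the drawing: `C[C@@H:9]1[CH:1]=[C:7](c2cccc(C#N)c2)[CH2:3][N:4]=[N:5]1>>C/[CH:9]=[CH:1]\[C:7](c1cccc(C#N)c1)=[CH2:3].[N:4]#[N:5]`. On the left, C9 carries a methyl group and one hydrogen, C3 carries two hydrogens, C1, the neighbour of C9, carries one hydrogen, and C7, the neighbour of C3, carries a meta-cyanophenyl group. The step drawn here, read from left to right, is a retro-Diels-Alder loss of dinitrogen from a 3,6-dihydropyridazine to a diene.

The left-hand molecule is a single six-membered ring with two adjacent nitrogens in it. Within that ring, N5 is bonded to C9 and N4 to C3, N4-N5 is a double bond, and C1-C7 is the carbon-carbon double bond. On the right stand two separate molecules: the open-chain diene `[CH2:3]=[C:7](/[CH:1]=[CH:9]\C)c1cccc(C#N)c1` and dinitrogen `[N:4]#[N:5]`. Two bonds break, C9-N5 and C3-N4, and they are what ties the nitrogen pair to the carbon chain. No new bond joins atoms that are unbonded on the left. C9-C1 rises to a double bond, C7-C3 rises to a double bond, and C1-C7 drops to a single bond. N4-N5 ends as the triple bond of dinitrogen. The diene chain runs C9, C1, C7, C3, with the methyl group on C9 at one end, the methylene end C3 at the other, and the aryl group on C7 inside the chain. C9 is a stereocentre on the left and a doubly bonded carbon on the right. The C9-C1 double bond is drawn cis, with the methyl group and C7 on the same side.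

All energies are electronic energies in the gas phase; the geometries come from B3LYP-D3(BJ)/def2-SVP and stay the same at both levels; a reaction energy is the difference between the separate, relaxed molecules of the two sides. From B3LYP/def2-SVP to B3LYP-D3(BJ)/def2-SVP this step's reaction energy goes from -31.1 kcal/mol to -28.7 kcal/mol; the shift is +2.4 kcal/mol. Over 345 counted steps of this class, the median shift is +3.9 kcal/mol and eight of ten fall between +3.3 kcal/mol and +5.6 kcal/mol; this step, one of those counted, lies under that span. On a further step of the class, the estimate of the reaction energy at B3LYP-D3(BJ)/def2-SVP is the value at B3LYP/def2-SVP plus 3.9 kcal/mol, allowing 1.7 kcal/mol, as far as that span reaches from the median; that margin is on the change of level alone. Worked on this step, -31.1 kcal/mol plus 3.9 kcal/mol makes -27.2 kcal/mol, against -28.7 kcal/mol at B3LYP-D3(BJ)/def2-SVP; the two values lie 1.5 kcal/mol apart, inside the margin; a step beyond the span's end nearer the median can still lie inside the margin, which is the span's longer side.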